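`[CH2:4]=[S+:3][O-:9].CC(C)(C)C(=O)[CH:7]=[CH2:1]`

Student: Which atoms of these two molecules end up bonded to each other, and what does the product look like?

Tutor: On the alkene, C7 carries a carbonyl group whose carbon bears a tert-butyl group, and C1 is a methylene end, as this drawing of the step has it: `[CH2:4]=[S+:3][O-:9].CC(C)(C)C(=O)[CH:7]=[CH2:1]>>CC(C)(C)C(=O)[C@H:7]1[CH2:4][S:3][O:9][CH2:1]1`. As drawn, from left to right, this step is a 1,3-dipolar cycloaddition of a sulfine (a thiocarbonyl oxide) to an alkene. In the sulfine, C4 is also a methylene end, and it is double-bonded to S3. S3 bears a formal positive charge, and O9, singly bonded to S3, bears a formal negative charge. The new bonds on the product side are C4-C7 and O9-C1. C4-S3 drops to a single bond, and C7-C1 drops to a single bond. No bond is gone outright in the drawing. The product has a ring of five atoms, with sulfur and oxygen bonded to each other, and it carries no formal charges. In that ring, C4 lies between C7 and S3, and C1 lies between C7 and O9. C7 holds a hydrogen, the carbonyl group, C4 and C1, four different groups, and the drawing gives it one configuration.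

All energies are electronic energies in the gas phase; a reaction energy is the difference between the separate, relaxed molecules of the two sides; both levels are run on one set of geometries, from B3LYP-D3(BJ)/def2-SVP. This step's reaction energy reads -43.9 kcal/mol at B3LYP-D3(BJ)/def2-SVP and -27.1 kcal/mol at B3LYP-D3(BJ)/def2-TZVP: the reaction energy shifts by +16.8 kcal/mol. Over 512 counted steps of this class, the median shift is +18.3 kcal/mol and eight of ten fall between +17.3 kcal/mol and +19.8 kcal/mol; among those counted, this step lies under that span. As to a further step of the class, the estimate of the reaction energy at B3LYP-D3(BJ)/def2-TZVP is the value at B3LYP-D3(BJ)/def2-SVP plus 18.3 kcal/mol, give or take 1.5 kcal/mol, that span's farthest reach from its median; what the margin covers is the shift's spread among the counted steps, not the error of either level. For this step the rule yields -43.9 kcal/mol plus 18.3 kcal/mol, that is -25.6 kcal/mol, against -27.1 kcal/mol at B3LYP-D3(BJ)/def2-TZVP; the two values lie 1.5 kcal/mol apart, inside the margin; a step beyond the span's end nearer the median can still lie inside the margin, which is the span's longer side.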